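The ring to start from: at the saddle point of `C[C:2](=[CH2:7])[CH:5]=[O:4].C1C[CH:1]=[CH:3]O1>>C[C:2]1=[CH:5][O:4][C@@H:1]2CCO[C@@H:3]2[CH2:7]1` the reacting atoms form a ring of six, running C7, C2, C5, O4, C1, C3 and back to C7. Where do those atoms come from? Four of them belong to the aldehyde `[CH2:7]=[C:2](C)[CH:5]=[O:4]`: O4 is double-bonded to C5, C5 is singly bonded to C2, and C2 is double-bonded to the methylene end C7. C2 also carries the methyl group, which stays outside the ring. The other two are the alkene carbons of `[CH:1]1=[CH:3]OCC1`, a five-membered ring holding one oxygen. C3 is the alkene carbon bonded to that ring oxygen, and C1 is the one bonded to a ring methylene.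

So the open chain has two ends, O4 and C7, and the alkene has two ends, C1 and C3. As drawn, C7 pairs with C3 and O4 pairs with C1.

Now the bookkeeping, bond by bond. C7-C3 forms. O4-C1 forms. C3-C1 drops to a single bond. C7-C2 drops to a single bond. C5-O4 drops to a single bond. C2-C5 rises to a double bond. No bond breaks outright as drawn.

Reading the product `C[C:2]1=[CH:5][O:4][C@@H:1]2CCO[C@@H:3]2[CH2:7]1`: the old aldehyde carbon C5 now carries a carbon-carbon double bond to C2, and O4 is a ring oxygen bonded to C5 and C1. C3 bears the oxygen of the five-membered ring along with C7, and C1 bears O4 along with the ring methylene. The product holds a six-membered ring with one oxygen, fused at C1 and C3 to the old five-membered ring. The transition state of this step is endo.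

How high is the barrier of this step?

No structure was relaxed in a solvent: each number there rests on single points at the gas-phase geometries and is set against the gas phase; energies are electronic, at B3LYP-D3(BJ)/def2-SVP, the barrier counted from the complex of the two partners; 0.5 kcal/mol or less counts as about the same.

The calculation gives a barrier of 26.0 kcal/mol in the gas phase.

For acetonitrile, the conductor-like model lowers the barrier by 0.5 kcal/mol; SMD lowers it by 0.6 kcal/mol: the first counts as about the same as in the gas phase.

For toluene, the conductor-like model lowers the barrier by 0.3 kcal/mol; SMD lowers it by 0.3 kcal/mol: both count as about the same as in the gas phase.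

Between the two solvents in the conductor-like model the barrier differs by 0.2 kcal/mol, which counts as about the same.

By charge is meant the IAO charge.

The labelled atoms are, as drawn, O4, C5, C2 and C7 of the aldehyde along with C1 and C3 of the five-membered ring; at them C7-C3 and O4-C1 form, C2-C5 rises to a double bond, and C7-C2, C5-O4 and C3-C1 each drop to a single bond.

Signs aside, the labelled atoms bear 0.25 e less charge at the transition state than at the reactant end of the path.

Of every 100 steps computed alike whose labelled atoms bear over 0.10 e less charge, signs aside, at the transition state, acetonitrile in the conductor-like model lowers the barrier in 31, leaves it about the same in 36 and raises it in 33: this step is one of the 36 with about the same barrier; in SMD acetonitrile lowers this step's barrier.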